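`Brc1ccc([CH2:9]/[CH:1]=[CH:8]\[CH:3]=[CH:2]/[CH:7]=[CH2:5])cc1>>Brc1ccc(/[CH:9]=[CH:1]/[CH:8]=[CH:3]\[CH:2]=[CH:7]/[CH3:5])cc1`

`C1CC([CH2:9]/[CH:1]=[CH:8]\[CH:3]=[CH:2]/[CH:7]=[CH2:5])C1>>C1CC(/[CH:9]=[CH:1]/[CH:8]=[CH:3]\[CH:2]=[CH:7]/[CH3:5])C1`

The two reactions drawn here belong to one class: read from left to right, each is a [1,7]-sigmatropic hydrogen shift.

Both reactions run on the same seven-carbon chain, and its atoms carry the same labels in both. Reading along it, C9 is a saturated carbon that holds H9, and the chain then runs through three double bonds, C1-C8, C3-C2 and C7-C5, to a methylene end at C5. In both reactions H9-C9 breaks and H9-C5 forms in the same step, which takes H9 from one end of the chain to the other. The double bonds shift along by one position: C1-C8, C3-C2 and C7-C5 each drop to a single bond, while C9-C1, C8-C3 and C2-C7 each rise to a double bond.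

The one thing changed is the group on C9, so it sits directly on an atom that loses its bond to H9. In the 4-bromophenyl member that group is a benzene ring with bromine opposite the point of attachment. In the cyclobutyl member it is a saturated ring of four carbons, joined through one of them. Each product is again a triene chain, now with a methyl end at C5, and the group stays on C9, which is part of the new C9-C1 double bond.

Which barrier is the lower is said only for gaps over 1.0 kcal/mol; the level B3LYP-D3(BJ)/def2-SVP and the gas phase hold for every barrier here; either member's barrier starts from the reactant at its lowest located minimum; one set of geometries, from B3LYP-D3(BJ)/def2-SVP, serves both kinds of energy, and the harmonic frequencies come from there too; for the free energies every molecule counts as an ideal gas at 1 atm and 298.15 K.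

In electronic energy the calculation gives 18.1 kcal/mol for the 4-bromophenyl member and 20.7 kcal/mol for the cyclobutyl member: the 4-bromophenyl member has the lower one, by 2.6 kcal/mol.

The 4-bromophenyl member comes to a barrier of 17.9 kcal/mol in free energy, the cyclobutyl member to one of 19.9 kcal/mol: the 4-bromophenyl member has the lower one, by 2.0 kcal/mol.

From electronic energy to free energy the 4-bromophenyl member's barrier moves by -0.2 kcal/mol and the cyclobutyl member's by -0.8 kcal/mol; the cyclobutyl member's barrier less the 4-bromophenyl member's makes a gap of +2.6 kcal/mol before the change and of +2.0 kcal/mol after, a move of 0.6 kcal/mol.

Among 164 counted pairs that 66 reactions of the class form, a gap moves by 0.3 kcal/mol in the median where a barrier moves by 0.7 kcal/mol (sizes alone), and by 0.7 kcal/mol or less in eight pairs of ten; the order that is called in electronic energy, in 102 pairs, stands in free energy in 79, is turned round in none and is too close to call in 23; this pair is one of those counted.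

Should a further pair of this class come up, the gap in electronic energy stands for the gap in free energy, give or take 0.7 kcal/mol in eight cases of ten; against a gap's 0.3 kcal/mol, a barrier's own median move is 0.7 kcal/mol: twice as much or more; these numbers leave aside how near the harmonic treatment comes to the truth.

Worked on this pair: a move of 0.6 kcal/mol, within the 0.7 kcal/mol that eight of ten keep; the 4-bromophenyl member has the lower barrier in electronic energy and in free energy alike: the order holds.

How often such an estimate holds was counted on some computed cases of the class; for further cases it may hold less often.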